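The reactant `C=[C:9]([CH:7]=O)/[CH:3]=[C:4](\C)C=O` can be read directly from its drawing. C9 carries a terminal methylene group through a double bond, the formyl carbon C7, and the neighbouring carbon C3. C3 bears one hydrogen and is doubly bonded to C4, and C4 carries a methyl group and a second formyl group. In the product `C=[C:9]=[CH:3][C:4](C)(C=O)[CH:7]=O` the formyl carbon C7 stands on C4, which now holds four carbon substituents: the methyl group, two formyl groups and C3. C9 has become the middle carbon of an allene.

Setting the two drawings side by side gives the bond changes. C4-C7 forms. C9-C7 breaks. C9-C3 rises to a double bond, and C4-C3 drops to a single bond. The four reacting atoms C7, C9, C3 and C4 make up a four-membered ring at the saddle point, and the migrating group is a formyl carbon that is held between the two outer carbons of a three-carbon unit.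

What would one expect from the structures alone? The forecaster reasoned that the reactant's conjugation would be given up for a cumulated diene and a fully substituted carbon, so that the product should lie above the reactant. It thought that the carbonyl group of the migrating carbon could hold on to both termini and that this should ease the shift compared with an alkyl migration, but it still expected a demanding thermal barrier. The forecaster argued that a product-like saddle point should show the new bond to C4 further advanced than the bond to C9 that is given up. It therefore guessed that the forming contact would be the tighter of the two.

The geometry of the saddle point comes next, and the calculation gives 2.20 Å for C4-C7 and 2.11 Å for C9-C7 at the transition state. The guess that the forming contact would be the tighter of the two does not hold. For the forming bond, the forecast of 2.10 Å for C4-C7 came out 0.10 Å too short, which counts as a hit. For the breaking bond, the forecast of 2.22 Å for C9-C7 came out 0.11 Å too long, which counts as a hit.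

Distances alone do not say how far each bond has changed, and bond orders are the tool for that question; the bond orders are of Wiberg's kind, in the IAO basis and the charges are IAO charges, at B3LYP-D3(BJ)/def2-SVP on the data set's geometries. The calculation finds C4-C7 with a bond order of 0.30 at the transition state and C9-C7 with a bond order of 0.33. On how far each has come: C4-C7 stands at 32% of its change in bond order, and C9-C7 stands at 69% of its change in bond order. On which of the two is further along: the blind forecast that C4-C7 would be further along than C9-C7 at the transition state does not hold: at the transition state, C4-C7 is less advanced than C9-C7. The two bonds of the carbon skeleton within the ring are described by C9-C3 with a bond order of 1.40 at the transition state and C4-C3 with a bond order of 1.16. As to where the saddle point stands between the two sides, the two forming and breaking bonds have made 51% of their change in bond order on average, and the transition state is central. How evenly the changes are shared is expressed by a synchronicity of 0.63 at the transition state. The migrating carbon shows a charge of 0.27 e on C7 at the transition state, and its two partners show a charge of -0.01 e on C9 and a charge of -0.11 e on C4.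

Only now do the energies enter, and a convention is needed: what follows is electronic energy at B3LYP-D3/TZVP in the gas phase wherever nothing else is named, with each barrier counted from the reactant as the data set optimised it on its own. The energies are the RGD1 data set's own, at B3LYP-D3/TZVP; the set assigned the saddle point to this reaction with a trained classifier and reports no path followed from it at a DFT level; bond orders and charges are ours, at B3LYP-D3(BJ)/def2-SVP on the data set's geometries. For the formyl shift the calculation gives a 71.3 kcal/mol barrier in electronic energy at B3LYP-D3/TZVP in the gas phase (above the reactant as the data set optimised it on its own). On the height of that barrier, the blind forecast of 45.0 kcal/mol for the barrier in electronic energy at B3LYP-D3/TZVP in the gas phase (above the reactant as the data set optimised it on its own) came out 26.3 kcal/mol too low. The comparison of the two sides comes out as a reaction energy of 22.8 kcal/mol in electronic energy at B3LYP-D3/TZVP in the gas phase (between the molecules of the two sides, each as the data set optimised it on its own). For the back reaction the calculation gives a reverse barrier of 48.6 kcal/mol in electronic energy at B3LYP-D3/TZVP in the gas phase (above the product as the data set optimised it on its own).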